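In `[H]/[N:6]=[C:7](\O)[O:8][C:2](=C)C>>C=[C:2](C)[NH:6][C:7](O)=[O:8]`, the bond to make is C2-N6 and the bond to break is C2-O8. A class here gathers steps in which the same bonds change; in this step a carbon-nitrogen bond forms, a carbon-oxygen bond breaks, a carbon-oxygen single bond becomes a double bond and a carbon-nitrogen double bond becomes a single bond; its fellow members are steps that start from one molecule, from two public data sets, recomputed here. In the steps of one class the same bonds change and the same ones share an atom; the members have at most 9 non-hydrogen atoms.

The reactant is one small open-chain molecule. Its central carbon, C7, carries a hydroxyl group, a double bond to N6 and a single bond to O8. N6 bears one hydrogen. O8 is the bridging oxygen, and its other bond runs to C2. C2 is an alkene carbon: it bears a methyl group and a double bond to a terminal methylene carbon. The fragment on O8 is an isopropenyl group. N6 and C2 are unbonded in the reactant, and they stand at the two ends of the chain N6, C7, O8, C2. The step is a shift of the isopropenyl group from O8 to N6, within one molecule. C7-O8 rises to a double bond and C7-N6 drops to a single bond. At the saddle point the reacting atoms C2, N6, C7 and O8 form a ring of four atoms. The product is a carbamic acid with the isopropenyl group on nitrogen: N6 now bears C2, and O8 is the carbonyl oxygen on C7.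

Both barriers are electronic energies in the gas phase, counted from the minimum at the reactant end of the path, on geometries from B3LYP-D3(BJ)/def2-SVP. 47.5 kcal/mol at B3LYP/def2-SVP, 47.1 kcal/mol at B3LYP-D3(BJ)/def2-SVP: this step's barrier moves by -0.4 kcal/mol between the two. That move has a median of -0.5 kcal/mol in its class (50 steps computed alike) and runs from -1.0 kcal/mol to -0.1 kcal/mol in eight of ten: this step lies inside that span. The class's median move is small, -0.5 kcal/mol, so it is the allowance that counts; for a next step computed alike expect the barrier at B3LYP-D3(BJ)/def2-SVP within 0.5 kcal/mol of its barrier at B3LYP/def2-SVP plus the class's median: of the steps counted, eight of ten or more bear that out. With nothing added this step's barriers at B3LYP/def2-SVP and at B3LYP-D3(BJ)/def2-SVP lie 0.4 kcal/mol apart; once the median is added the distance is 0.1 kcal/mol (the sum: 47.0 kcal/mol): within the allowance. This step belongs to the 50 steps counted.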